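`C[Si:9](C)(C)[CH2:8][C:3](c1ccco1)=[O:7]`

Which bonds change in the reaction of this furyl ketone, and what barrier does the calculation give for it? On the silicon Si9 sit three methyl groups, and its fourth bond goes to the methylene carbon C8; next to C8 stands the carbonyl carbon C3, which bears the oxygen O7 and a furan ring. The reaction as drawn is `C[Si:9](C)(C)[CH2:8][C:3](c1ccco1)=[O:7]>>C[Si:9](C)(C)[O:7][C:3](c1ccco1)=[CH2:8]`. The step drawn here, read from left to right, is a 1,3-shift of a silyl group from carbon to oxygen.

The reactant, `C[Si:9](C)(C)[CH2:8][C:3](=[O:7])c1ccco1`, is a ketone: C3 carries O7 by a double bond, and its two single bonds go to C8 and to the ring carbon next to the furan oxygen. C8 bears two hydrogens, C3 and Si9. O7 has C3 as its one neighbour. The reacting atoms form the open chain Si9, C8, C3, O7, and the two ends of that chain, Si9 and O7, are unbonded in the drawing. The furan ring has five ring atoms, four carbons and one oxygen. None of its bonds stands among those that change, and the three methyl groups stay on silicon.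

Si9-O7 forms, a new bond between the two ends of the chain. Si9-C8 breaks. C8-C3 rises to a double bond. C3-O7 drops to a single bond. The product, `[CH2:8]=[C:3]([O:7][Si:9](C)(C)C)c1ccco1`, is a silyl enol ether: O7 now bears C3 and the trimethylsilyl group, C3 keeps the furan ring, and C8 is a methylene end with its two hydrogens. Silicon has four neighbours on both sides of the reaction, and neither side bears a formal charge.

Electronic energies in the gas phase, barriers from the reactant at its lowest located minimum; both levels on geometries from B3LYP-D3(BJ)/def2-SVP. From B3LYP/def2-SVP to B3LYP-D3(BJ)/def2-SVP this step's barrier goes from 33.7 kcal/mol to 34.8 kcal/mol: by +1.1 kcal/mol. For that change the class's median is +1.0 kcal/mol over 118 steps computed alike; eight of ten lie between -0.1 kcal/mol and +1.7 kcal/mol; this step lies inside that span. For a next step of this class computed alike: add the class's median to the barrier at B3LYP/def2-SVP and allow for 1.1 kcal/mol: in eight of ten or more of these steps the sum lay that near the barrier at B3LYP-D3(BJ)/def2-SVP. For this step too the sum came within the allowance: 34.7 kcal/mol, 0.1 kcal/mol from its barrier at B3LYP-D3(BJ)/def2-SVP; taken as it is, the barrier at B3LYP/def2-SVP misses that at B3LYP-D3(BJ)/def2-SVP by 1.1 kcal/mol; this step is itself among the 118 steps counted.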